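The bonds to be made and broken in this step are read from the drawn reaction, `C[C:3]12[C:9](=O)[N:2]1[CH:4]2N>>C[C:3](=[C:9]=O)/[N:2]=[CH:4]/N`. The steps of its class are taken from two public data sets and computed anew: those in which the same pattern of bonds between the same elements forms, breaks and changes in order. The reactant is a bicyclic molecule built on four skeletal atoms: N2, C3, C4 and C9. Its two three-membered rings, one of N2, C3 and C9 and one of N2, C3 and C4, share the C3-N2 bond. N2 is bonded to C3, C4 and C9 and carries no hydrogen. C3 is the other atom shared by both rings; it bears a methyl group and no hydrogen. C9 is a carbonyl carbon: its oxygen is doubly bonded, and its link to N2 is an amide bond inside a three-membered ring. C4 bears one hydrogen and an amino group. Two bonds break in this step, C3-C4 and N2-C9, one in each ring. No bond forms between atoms not already bonded in the reactant. C3-C9 rises to a double bond, and C4-N2 rises to a double bond. C3-N2, the bond shared by the rings, is drawn single on both sides of the arrow. The product has no ring. New in it is a ketene unit, in which C9 stands between C3 and its oxygen with a double bond to each; C3 now bears the methyl group and N2 beside that double bond. Also new is an imine unit: N2 now has only two neighbours, C3 and C4, and C4 bears its hydrogen and amino group beside the double bond to N2. The drawing places C3 and the amino group trans across that double bond. Barriers from the minimum at the reactant end of the path, in electronic energy, in the gas phase, on geometries optimised at B3LYP-D3(BJ)/def2-SVP. This step's barrier reads 24.1 kcal/mol at M06-2X/def2-TZVP and 24.1 kcal/mol at ωB97M-V/def2-TZVP, a move by 0.0 kcal/mol. Over 85 steps of the class, computed alike, that change has a median of +0.6 kcal/mol; its middle eight tenths run from -0.3 kcal/mol to +1.7 kcal/mol: this step lies inside that span. The barrier at M06-2X/def2-TZVP with the class's median added came within 1.1 kcal/mol of the barrier at ωB97M-V/def2-TZVP in eight of ten or more of these steps: allow for as much on a next step of the class. This step's own sum, 24.7 kcal/mol, misses its barrier at ωB97M-V/def2-TZVP by 0.6 kcal/mol: within the allowance; with nothing added the two barriers lie 0.0 kcal/mol apart; this step is itself among the 85 steps counted.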